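The question is which bonds change in the step `CCc1cc[c:6](-[c:5]2[n:3][o:9][c:4](=O)[o:8]2)cc1>>CCc1cc[c:6]([N:3]=[C:5]=[O:8])cc1.O=[C:4]=[O:9]` and how high its barrier is.

C5 carries the aryl group through C6, a carbon of a six-membered ring with an ethyl group at the position opposite C6. C5 also belongs to a five-membered ring, and going round that ring from C5 the atoms are N3, O9, C4 and O8, then back to C5. So C5 has N3 and O8 as its ring neighbours, and C4 stands between the two ring oxygens O8 and O9. C4 also carries a carbonyl oxygen outside the ring. N3 bears no substituent of its own: its two neighbours are C5 and O9. The reactant carries no formal charge, and neither product does.

Now the products. The first is `CCc1cc[c:6]([N:3]=[C:5]=[O:8])cc1`, where C6 is bonded to N3, N3 to C5 and C5 to O8, an open chain, the isocyanate group. The second is `O=[C:4]=[O:9]`, carbon dioxide, built from C4, O9 and the carbonyl oxygen. Every heavy atom of the reactant ends up in one of these two molecules.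

Reading the two sides against each other gives the bond changes. The aryl group changes its point of attachment from carbon to the neighbouring nitrogen: C6-N3 forms and C6-C5 breaks. The ring opens at two places, as N3-O9 breaks and C4-O8 breaks. One bond forms in this step and three break. C5-O8 rises to a double bond in the isocyanate group, and O9-C4 rises to a double bond in carbon dioxide. The ethyl group and the ring bonds of the aryl group stay as drawn.

Each number in a solvent rests on single points at the gas-phase geometries, in electronic energy at B3LYP-D3(BJ)/def2-SVP, and is set against the gas phase; the barrier is counted from the minimum at the reactant end of the path; up to 0.5 kcal/mol counts as about the same. The calculation gives this step a barrier of 42.0 kcal/mol in the gas phase. The conductor-like model lowers the barrier by 1.2 kcal/mol in acetonitrile and lowers it by 0.6 kcal/mol in toluene. SMD lowers the barrier by 1.4 kcal/mol in acetonitrile and lowers it by 0.6 kcal/mol in toluene. The conductor-like model and SMD lie within 0.5 kcal/mol of each other in the barrier, for each solvent. Charges are IAO charges. The labelled atoms are C6 of the aryl group and the atoms C5, N3, O9, C4 and O8 of the other ring, and at them C6-N3 forms, C6-C5, N3-O9 and C4-O8 break, and C5-O8 and O9-C4 rise to double bonds. Signs aside, the labelled atoms bear 0.33 e more charge at the transition state than at the reactant end of the path. Take 100 steps computed alike whose labelled atoms bear over 0.10 e more charge, signs aside, at the transition state: acetonitrile in the conductor-like model lowers the barrier in 64 of them, leaves it about the same in 20 and raises it in 16; this step is among the 64 with the lower barrier; in SMD acetonitrile lowers this step's barrier.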